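Look at what sits on and next to the reacting atoms in this reaction: `CO[C:3]1=[CH:4][C@:5](C)([C:6](C)=O)[CH:9]=[CH:8]1>>CO[C:3]1=[CH:8][C@@H:9]([C:6](C)=O)[C:5](C)=[CH:4]1`. As drawn, from left to right, this step is a [1,5]-sigmatropic shift of an acyl group around a cyclopentadiene ring.

Start with the reactant. Its ring has five carbons, C3, C4, C5, C9 and C8, closed by a bond from C8 back to C3. What sits at C5? It has four carbon neighbours: its two ring partners C4 and C9, a methyl group, and the acetyl group, attached through its carbonyl carbon C6. C5 carries no hydrogen, and it is the one saturated ring atom. The ring's two double bonds are C3-C4 and C9-C8, one on each side of C5. C4, C9 and C8 each carry one hydrogen, and C3 carries a methoxy group through its oxygen.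

Which atom takes up the acetyl group? Look at the right-hand side: C6 now stands on C9, a ring neighbour of C5. C6-C5 breaks and C6-C9 forms, and the acetyl group keeps its methyl group and its carbonyl oxygen. The methyl group stays on C5, and the methoxy group stays on C3.

What happens to the double bonds of the ring? C5-C4 rises to a double bond and C8-C3 rises to a double bond, while C9-C8 drops to a single bond and C3-C4 drops to a single bond. In the product, C9 is the saturated ring atom and bears a hydrogen and the acetyl group, while C5 bears its methyl group on the new double bond to C4.

On geometries from B3LYP-D3(BJ)/def2-SVP throughout: electronic energies in the gas phase, with barriers from the reactant at its lowest located minimum. +3.0 kcal/mol: by so much this step's barrier moves from B3LYP-D3(BJ)/def2-SVP, 21.4 kcal/mol, to ωB97M-V/def2-TZVP, 24.4 kcal/mol. In its class, 136 steps computed alike, the same change comes to +2.2 kcal/mol in the median and to between 0.0 kcal/mol and +3.3 kcal/mol in eight of ten: this step lies inside that span. In eight of ten or more of these steps the class's median, added to the barrier at B3LYP-D3(BJ)/def2-SVP, gave the barrier at ωB97M-V/def2-TZVP to within 2.2 kcal/mol: on a next step of the class computed alike allow for that much. This step's own sum, 23.6 kcal/mol, misses its barrier at ωB97M-V/def2-TZVP by 0.8 kcal/mol: within the allowance; with nothing added the two barriers lie 3.0 kcal/mol apart; this step is one of the 136 steps counted.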